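Which bonds change when this azide meets this ring alkene, and where on the way does the transition state stand?

Let us take it from the drawing, one atom at a time. Here is the reaction as drawn: `N#Cc1ccc([N:9]=[N+:2]=[N-:5])cc1.O=[N+]([O-])[C:1]1=[CH:3]CCC1>>N#Cc1ccc([N:9]2[N:2]=[N:5][C@:1]3([N+](=O)[O-])CCC[C@H:3]23)cc1`. On the azide side, `N#Cc1ccc([N:9]=[N+:2]=[N-:5])cc1`, the chain of three nitrogens runs N9, N2, N5. N9 is the end bonded to the benzene ring, and that ring carries a cyano group on the carbon opposite. N5 is the free end of the chain, and the drawing puts a positive formal charge on N2 and a negative one on N5.

On the other side, `O=[N+]([O-])[C:1]1=[CH:3]CCC1`, C1 and C3 are the two carbons of the double bond. C1 bears the nitro group, and C3 bears one hydrogen and is bonded to a methylene group. The ring of this partner holds five carbon atoms.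

As drawn, from left to right, this step is a 1,3-dipolar cycloaddition of an azide to an alkene.

Now read the product side, `N#Cc1ccc([N:9]2[N:2]=[N:5][C@:1]3([N+](=O)[O-])CCC[C@H:3]23)cc1`. Two bonds form: N9-C3 and N5-C1. C3-C1 drops to a single bond, and so does N9-N2. The nitro group stays on C1, C3 keeps its hydrogen, and N9 keeps the benzene ring with its cyano group. The product holds a second five-membered ring, made of three nitrogens and two carbons, fused to the first.

The drawing leaves the path itself open, so we will take the questions as we reach them. A word on conventions: unless something else is named, an energy here is an electronic energy at B3LYP-D3(BJ)/def2-SVP in the gas phase and a barrier is counted from the complex of the two partners. Likewise, the charges are IAO charges and the bond orders are of Wiberg's kind, in the IAO basis.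

Where on the path does the transition state lie? The transition state comes at 43% of the stretch of the path in which the bonds change. How high does it stand? The calculation finds a 19.3 kcal/mol barrier at B3LYP-D3(BJ)/def2-SVP in the gas phase, in electronic energy, above the complex of the two partners, and beside it a 22.1 kcal/mol barrier at ωB97M-V/def2-TZVP//B3LYP-D3(BJ)/def2-SVP in the gas phase, in electronic energy, above the complex of the two partners.

Now look at the atom pairs N9 with C3 and N5 with C1: once 43% of the stretch of the path in which the bonds change lies behind, the electronic energy at B3LYP-D3(BJ)/def2-SVP in the gas phase has come to 19.3 kcal/mol above the complex of the two partners; N9-C3 measures 2.11 Å (bond order 0.34), N5-C1 measures 2.19 Å (0.31).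

Which of N9-C3 and N5-C1 has come further at the transition state? N9-C3 and N5-C1 are about equally far along at the transition state. How far have N9-C3 and N5-C1 come in bond order at the transition state? At the transition state the two forming bonds stand, on average, at 34% of their change in bond order; under 40% counts as early and over 60% as late, so it is early; the per cent of the stretch measures something else, the place on the way. Do N9-C3 and N5-C1 change together, or one after the other? Along the path N9-C3 and N5-C1 change together. The path has a single stage.

Stay with N9-C3 and N5-C1 for the next look along the path: once 75% of the stretch of the path in which the bonds change lies behind, the electronic energy at B3LYP-D3(BJ)/def2-SVP in the gas phase has come to 6.6 kcal/mol above the complex of the two partners; N9-C3 measures 1.79 Å (bond order 0.72), N5-C1 measures 1.83 Å (0.71).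

The point at 75% of that stretch is not the path's end: its energy stands 28.2 kcal/mol above the minimum at the product end of the path. The step has a reaction energy of -21.6 kcal/mol at B3LYP-D3(BJ)/def2-SVP in the gas phase, in electronic energy, between the minima at the two ends of the path.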